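`COC(=O)[C:2]#[N+:3][O-:6].CC(=O)[N:5]=[C:9]=O`

Start with the ring: C2, N3, O6, C9 and N5 end up as one five-membered ring in `COC(=O)[C:2]#[N+:3][O-:6].CC(=O)[N:5]=[C:9]=O>>COC(=O)[c:2]1[n:3][o:6][c:9](=O)[n:5]1C(C)=O`. The step drawn here, read from left to right, is a 1,3-dipolar cycloaddition of a nitrile oxide to an isocyanate. Partner A is `COC(=O)[C:2]#[N+:3][O-:6]`, which bears C2, N3 and O6, and partner B is `CC(=O)[N:5]=[C:9]=O`, which bears N5 and C9.

Two bonds form, C2-N5 and O6-C9. N5-C9 drops to a single bond. C2-N3 is a triple bond in partner A and ends up as a double bond inside the ring. The ester group sits on C2, the acetyl group sits on N5, and C9 carries its oxygen as a carbonyl in the product. Questions for later me: how far apart are the atoms of the new bonds at the saddle point, how much has the bonding changed there, which partner gives electrons, how high is the barrier, and what does it cost to bend each partner into shape?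

Start with distances. The optimised saddle point has C2-N5 at 2.05 Å and O6-C9 at 2.19 Å at the transition state. For reference, the finished ring has C2-N5 at 1.39 Å at the product end of the path and O6-C9 at 1.36 Å.

Now the bonding. Charges are IAO charges and bond orders are Wiberg bond orders in the IAO basis, at B3LYP-D3(BJ)/def2-SVP. The new bonds show a C2-N5 bond order of 0.32 at the transition state and an O6-C9 bond order of 0.21. The bonds of the partners show an N3-O6 bond order of 1.41, a C2-N3 bond order of 2.03 and an N5-C9 bond order of 1.65. The two forming bonds have made 25% of their change in bond order on average. Where does that put this structure on the path? The saddle point is early, and the path runs in one stage.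

Which way does charge go? Partner B has given up 0.04 e of charge at the transition state, and partner A has taken up 0.04 e of charge at the transition state. On the orbital side, the gap from the HOMO of partner B to the LUMO of partner A at B3LYP-D3(BJ)/def2-SVP, 6.0 eV, is smaller than the gap from the HOMO of partner A to the LUMO of partner B at B3LYP-D3(BJ)/def2-SVP, 6.4 eV.

How high is the climb? Unless the sentence names something else, read every energy as electronic energy with zero-point energy at ωB97M-V/def2-TZVP on geometries from B3LYP-D3(BJ)/def2-SVP in the gas phase and every barrier as measured from the complex of the two partners. The calculation gives a 28.0 kcal/mol barrier above the complex of the two partners, in electronic energy with zero-point energy at ωB97M-V/def2-TZVP//B3LYP-D3(BJ)/def2-SVP in the gas phase. What does the bending cost? The electronic distortion energy of partner A at B3LYP-D3(BJ)/def2-SVP in the gas phase, 26.3 kcal/mol, is larger than that of partner B, 12.0 kcal/mol. The 26.3 kcal/mol of electronic energy to distort partner A, the 12.0 kcal/mol of electronic energy to distort partner B and the electronic interaction energy of -18.2 kcal/mol between them add up to the barrier of 20.1 kcal/mol in electronic energy above the separated molecules at B3LYP-D3(BJ)/def2-SVP in the gas phase. And where does the step end? Next comes a -46.2 kcal/mol reaction energy between the minima at the two ends of the path, in electronic energy with zero-point energy at ωB97M-V/def2-TZVP//B3LYP-D3(BJ)/def2-SVP in the gas phase.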